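`C[C:1]#[C:6]C.CC(=O)OC[S:3][OH:8]`

The bonds to be made and broken lie among C1, C6, S3, O8 and H8 of the reaction as drawn, `C[C:1]#[C:6]C.CC(=O)OC[S:3][OH:8]>>CC(=O)OC[S@:3](/[C:6](C)=[CH:1]/C)=[O:8]`. As drawn, from left to right, this step is a syn addition of a sulfenic acid to an alkyne over five centres, giving the vinyl sulfoxide. One molecule, `C[C:1]#[C:6]C`, is an alkyne: C1 and C6 are joined by the triple bond, and each of these two carbons carries one methyl group and no hydrogen. The other molecule, `CC(=O)OC[S:3][OH:8]`, has S3 bonded to a methylene carbon and to O8, and O8 bears H8. The methylene carbon also carries the single-bonded oxygen of an acetate ester. Two bonds form: H8 passes to C1, making C1-H8, and S3 attaches to C6, making C6-S3. One bond breaks, O8-H8. C1-C6 drops to a double bond, drawn with a defined geometry. In the product, `C/[CH:1]=[C:6](\C)[S@:3](=[O:8])COC(C)=O`, C6 bears S3 and a methyl group, and C1 bears the former H8 and a methyl group. S3 now bears three groups, namely C6, the methylene carbon and O8, which is drawn doubly bonded to sulfur, and the drawing gives sulfur a defined configuration. The class here is one where two molecules meet at the saddle point; the barriers stand above the separated molecules, and B3LYP-D3(BJ)/def2-SVP supplied energies, geometries and harmonic frequencies, for ideal gases at 298.15 K, 1 atm each. Zero-point energy, thermal enthalpy and entropy all change on the way up; the first two changes, and minus the temperature times the third, make the electronic barrier a free energy of activation. This step's barrier goes from 16.0 kcal/mol in electronic energy to 26.8 kcal/mol in free energy: by +10.8 kcal/mol. +13.1 kcal/mol is the entropy term by itself: where two molecules moved and turned freely, one unit does so at the saddle point, and the rest has become vibration. 338 steps counted for the class: a median correction of +10.7 kcal/mol, four in five between +9.4 kcal/mol and +12.2 kcal/mol; this step's correction lies inside that range. Add 10.7 kcal/mol to a further step's electronic barrier to estimate its barrier in free energy; of the class's counted steps at least four in five lay within the margin, 1.5 kcal/mol. For this step the sum is 26.7 kcal/mol, the computed barrier 26.8 kcal/mol: a gap of 0.1 kcal/mol, inside the margin.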